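What the forecaster could see: the structures, the bonds that change, the level and the medium. What it could not see: any number from the calculation. The step as drawn is `N#C[C@:10]12[CH:7]=[CH:3][C@H:5]([CH2:9][CH2:6]1)[C:1](C(F)(F)F)=[C:2]2[N+](=O)[O-]>>N#C[c:10]1[cH:7][cH:3][cH:5][c:1](C(F)(F)F)[c:2]1[N+](=O)[O-].[CH2:9]=[CH2:6]`.

As drawn, from left to right, this step is a retro-Diels-Alder loss of an alkene from a bicyclooctadiene to an arene.

Reading the drawing for my own use: C10 and C5 are the two bridgeheads. C10 carries the cyano group, C1 the trifluoromethyl group and C2 the nitro group. C1 and C2 share one ring double bond, and C7 and C3 share the other. The two-carbon bridge runs from C5 through C9 and C6 to C10. On the right of the arrow, C10-C6 and C5-C9 break, C9-C6 rises to a double bond, and the six-membered ring through C10, C7, C3, C5, C1 and C2 is a benzene ring.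

Now the reasoning from the structures alone. The forecaster reasoned that forming the benzene ring and releasing a small stable alkene would give the step a large driving force. It concluded that the saddle point should be early, with both breaking bonds stretched but still a good way from cleaved. The forecaster reasoned that the cyano group on C10 could stabilize developing radical or anionic character at that carbon, so C10-C6 should be slightly longer at the saddle than C5-C9. The forecaster thought the difference would stay mild because both bridgeheads were allylic. On the barrier, the forecaster argued that two strong single bonds would have to stretch before the ring gained its stabilization, and that this would make the intrinsic cost high. The nitro and trifluoromethyl groups were thought to withdraw electrons, and they should trim the barrier somewhat while leaving the mechanism alone. The forecaster ended on one figure for the free-energy barrier and on an early transition state.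

Now the calculation, geometry to begin with. One bond to look at is C10-C6. The optimised structures have C10-C6 measuring 1.59 Å at the reactant end of the path and C10-C6 measuring 2.15 Å at the transition state. The forecast of 2.26 Å for C10-C6 turned out 0.11 Å too long, which counts as a hit.

The other breaking bond is C5-C9. Here the optimised structures have C5-C9 measuring 1.57 Å at the reactant end of the path and C5-C9 measuring 2.05 Å at the transition state. The forecast of 2.18 Å for C5-C9 turned out 0.13 Å too long, which counts as a hit.

Convention for the next part: charges are IAO charges and bond orders are Wiberg bond orders in the IAO basis, at B3LYP-D3(BJ)/def2-SVP. The breaking bonds show a C10-C6 bond order of 0.43 at the transition state and a C5-C9 bond order of 0.50. At C10 the ring bonds show a C10-C7 bond order of 1.15 and a C10-C2 bond order of 1.15. At C5 the ring bonds show a C3-C5 bond order of 1.18 and a C5-C1 bond order of 1.17. The bonds drawn double in the ring show a C7-C3 bond order of 1.70 and a C1-C2 bond order of 1.58. The bridge bond between the departing carbons shows a C9-C6 bond order of 1.42.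

How far have the breaking bonds come? C10-C6 has made 53% of its change in bond order, and C5-C9 has made 48% of its change in bond order. The two breaking bonds have made 50% of their change in bond order on average. The blind forecast that the transition state would be early does not hold: this is a central transition state. The path runs in one stage.

Energies last. For these, the level is ωB97M-V/def2-TZVP//B3LYP-D3(BJ)/def2-SVP in the gas phase, the energies are given in free energy (harmonic, 1 M) and a barrier is counted from the minimum at the reactant end of the path, unless something else is named. The two ends of the step are separated by a reaction energy that comes to -5.7 kcal/mol between the minima at the two ends of the path, in free energy (harmonic, 1 M) at ωB97M-V/def2-TZVP//B3LYP-D3(BJ)/def2-SVP in the gas phase. The climb to the saddle point comes out as a barrier of 32.0 kcal/mol above the minimum at the reactant end of the path, in free energy (harmonic, 1 M) at ωB97M-V/def2-TZVP//B3LYP-D3(BJ)/def2-SVP in the gas phase. The blind forecast of 38.0 kcal/mol for the barrier in free energy (harmonic, 1 M) above the minimum at the reactant end of the path at ωB97M-V/def2-TZVP//B3LYP-D3(BJ)/def2-SVP in the gas phase turned out 6.0 kcal/mol too high.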